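How high is the barrier of `C/[CH:3]=[N+:4](/C)[O-:1].CC[N:5]=[C:8]=S>>CC[N:5]1[O:1][N:4](C)[C@H:3](C)[C:8]1=S`, and how far does that number differ from one level of theory to another?

C3-C8 and O1-N5 are the two bonds that have to form. Nothing breaks outright. C3-N4 drops to a single bond, and C8-N5 drops to a single bond. Read the labels along the product and you walk round a five-membered ring: N5, O1, N4, C3, C8, and back to N5. The sulfur stays double-bonded to C8, and the ethyl group stays on N5. On the left of the arrow N4 carries a formal positive charge and O1 a formal negative charge; on the right neither atom carries a charge.

As drawn, from left to right, this step is a 1,3-dipolar cycloaddition of a nitrone to an isothiocyanate. This way round at the carbon-nitrogen double bond is one of several ways in which these two partners could add: at either double bond of the isothiocyanate group, and either way round at each; calculation alone does not settle which way such partners take in an experiment.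

The saddle point here is exo. It and the minima on both sides were optimised at B3LYP-D3(BJ)/def2-SVP, and every other level below is a single point on those geometries. Two questions are open. How high does the saddle point stand above the two separate molecules, and where does the product lie relative to them? And how far do those numbers differ when the level changes?

For everything that comes, unless the sentence names something else, read every energy as electronic energy at B3LYP-D3(BJ)/def2-SVP in the gas phase and every barrier as measured from the separated molecules.

Start at the level of the geometry, where the calculation gives a barrier of 19.5 kcal/mol above the separated molecules, in electronic energy at B3LYP-D3(BJ)/def2-SVP in the gas phase. The step as a whole has a reaction energy that comes to 8.2 kcal/mol between the separate, relaxed molecules of the two sides, in electronic energy at B3LYP-D3(BJ)/def2-SVP in the gas phase.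

The next level shares its basis set with the starting level, and there the saddle point carries a barrier of 28.1 kcal/mol above the separated molecules, in electronic energy at B3LYP/def2-SVP//B3LYP-D3(BJ)/def2-SVP in the gas phase. Beside it stands a reaction energy that comes to 16.6 kcal/mol between the separate, relaxed molecules of the two sides, in electronic energy at B3LYP/def2-SVP//B3LYP-D3(BJ)/def2-SVP in the gas phase. Going from B3LYP-D3(BJ)/def2-SVP to B3LYP/def2-SVP//B3LYP-D3(BJ)/def2-SVP, in electronic energy in the gas phase, raises the barrier, counted from the separated molecules, by 8.6 kcal/mol.

Then comes a change of basis set alone, and the calculation now reports a barrier of 17.5 kcal/mol above the separated molecules, in electronic energy at B3LYP-D3(BJ)/6-31G(d)//B3LYP-D3(BJ)/def2-SVP in the gas phase. The step itself has a reaction energy that comes to 5.3 kcal/mol between the separate, relaxed molecules of the two sides, in electronic energy at B3LYP-D3(BJ)/6-31G(d)//B3LYP-D3(BJ)/def2-SVP in the gas phase. Going from B3LYP-D3(BJ)/def2-SVP to B3LYP-D3(BJ)/6-31G(d)//B3LYP-D3(BJ)/def2-SVP, in electronic energy in the gas phase, lowers the barrier, counted from the separated molecules, by 2.0 kcal/mol.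

The remaining three levels differ from the starting level in name and basis set alike, so take them one at a time. The first of them assigns the saddle point a barrier of 22.4 kcal/mol above the separated molecules, in electronic energy at PBE0-D3(BJ)/def2-TZVP//B3LYP-D3(BJ)/def2-SVP in the gas phase. Alongside stands a reaction energy that comes to 6.6 kcal/mol between the separate, relaxed molecules of the two sides, in electronic energy at PBE0-D3(BJ)/def2-TZVP//B3LYP-D3(BJ)/def2-SVP in the gas phase. Going from B3LYP-D3(BJ)/def2-SVP to PBE0-D3(BJ)/def2-TZVP//B3LYP-D3(BJ)/def2-SVP, in electronic energy in the gas phase, raises the barrier, counted from the separated molecules, by 2.9 kcal/mol.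

The second of the three yields a barrier of 26.6 kcal/mol above the separated molecules, in electronic energy at M06-2X/6-311+G(d,p)//B3LYP-D3(BJ)/def2-SVP in the gas phase. With it goes a reaction energy that comes to 5.9 kcal/mol between the separate, relaxed molecules of the two sides, in electronic energy at M06-2X/6-311+G(d,p)//B3LYP-D3(BJ)/def2-SVP in the gas phase. Going from B3LYP-D3(BJ)/def2-SVP to M06-2X/6-311+G(d,p)//B3LYP-D3(BJ)/def2-SVP, in electronic energy in the gas phase, raises the barrier, counted from the separated molecules, by 7.1 kcal/mol.

The third gives a barrier of 26.6 kcal/mol above the separated molecules, in electronic energy at ωB97M-V/def2-TZVP//B3LYP-D3(BJ)/def2-SVP in the gas phase. Its partner number is a reaction energy that comes to 4.9 kcal/mol between the separate, relaxed molecules of the two sides, in electronic energy at ωB97M-V/def2-TZVP//B3LYP-D3(BJ)/def2-SVP in the gas phase. Going from B3LYP-D3(BJ)/def2-SVP to ωB97M-V/def2-TZVP//B3LYP-D3(BJ)/def2-SVP, in electronic energy in the gas phase, raises the barrier, counted from the separated molecules, by 7.1 kcal/mol.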